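How far does the barrier of this step differ from one level of theory to the next?

As drawn, the step is `C[Si](C)(C)O/[CH:9]=[CH:4]/[CH:6]=[CH2:2].FC[CH:1]=[O:8]>>C[Si](C)(C)O[C@@H:9]1[CH:4]=[CH:6][CH2:2][C@H:1](CF)[O:8]1`. C9 carries the trimethylsilyloxy group and stands at one end of the chain C9, C4, C6, C2. The other end, C2, is a methylene end. C1 is the carbonyl carbon, bonded to O8 and carrying the fluoromethyl group. Two new bonds must form, C2-C1 and C9-O8, so a ring of six atoms closes in the product. C4-C9, C2-C6 and C1-O8 each drop to a single bond, and C6-C4 rises to a double bond.

As drawn, from left to right, this step is a hetero-Diels-Alder reaction of a diene with a heterodienophile.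

At the saddle point the reacting atoms form a ring of six atoms, in the endo form. That saddle point and the minima on both sides were optimised at B3LYP-D3(BJ)/def2-SVP in the gas phase, and every other level here is a single point on those geometries. Unless something else is named, an energy here is an electronic energy at B3LYP-D3(BJ)/def2-SVP in the gas phase and a barrier is counted from the separated molecules.

What does going from the geometry's own level to each of the others do to the barrier? Within the same functional, on its second basis set, with B3LYP-D3(BJ)/def2-SVP as the reference, B3LYP-D3(BJ)/def2-TZVP//B3LYP-D3(BJ)/def2-SVP gives a barrier, counted from the separated molecules, that is 5.4 kcal/mol higher, in electronic energy in the gas phase. The next functional comes at two levels, each with its own basis set. For the first of them, with B3LYP-D3(BJ)/def2-SVP as the reference, M06-2X/6-31G(d)//B3LYP-D3(BJ)/def2-SVP gives a barrier, counted from the separated molecules, that is 2.3 kcal/mol higher, in electronic energy in the gas phase. For the second, with B3LYP-D3(BJ)/def2-SVP as the reference, M06-2X/def2-TZVP//B3LYP-D3(BJ)/def2-SVP gives a barrier, counted from the separated molecules, that is 6.8 kcal/mol higher, in electronic energy in the gas phase. A third functional enters at one level, and there with B3LYP-D3(BJ)/def2-SVP as the reference, PBE0-D3(BJ)/def2-SVP//B3LYP-D3(BJ)/def2-SVP gives a barrier, counted from the separated molecules, that is 1.7 kcal/mol lower, in electronic energy in the gas phase. Last comes a fourth functional, where with B3LYP-D3(BJ)/def2-SVP as the reference, ωB97M-V/def2-TZVP//B3LYP-D3(BJ)/def2-SVP gives a barrier, counted from the separated molecules, that is 6.8 kcal/mol higher, in electronic energy in the gas phase.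

How high, then, is the barrier itself at each level? On the geometries optimised at B3LYP-D3(BJ)/def2-SVP, the saddle point's and those of the minima on both sides, the barrier in electronic energy above the separated molecules in the gas phase comes to 7.5 kcal/mol at B3LYP-D3(BJ)/def2-SVP, 12.9 kcal/mol at B3LYP-D3(BJ)/def2-TZVP, 9.8 kcal/mol at M06-2X/6-31G(d), 14.3 kcal/mol at M06-2X/def2-TZVP, 5.8 kcal/mol at PBE0-D3(BJ)/def2-SVP and 14.3 kcal/mol at ωB97M-V/def2-TZVP.

And what does each level give for the reaction energy, taken in the same order? The geometry's own level yields a reaction energy that comes to -34.1 kcal/mol between the separate, relaxed molecules of the two sides, in electronic energy at B3LYP-D3(BJ)/def2-SVP in the gas phase. Its functional on the second basis set yields a reaction energy that comes to -24.2 kcal/mol between the separate, relaxed molecules of the two sides, in electronic energy at B3LYP-D3(BJ)/def2-TZVP//B3LYP-D3(BJ)/def2-SVP in the gas phase. The next functional shows a reaction energy that comes to -41.8 kcal/mol between the separate, relaxed molecules of the two sides, in electronic energy at M06-2X/6-31G(d)//B3LYP-D3(BJ)/def2-SVP in the gas phase. On its other basis set the step has a reaction energy that comes to -33.3 kcal/mol between the separate, relaxed molecules of the two sides, in electronic energy at M06-2X/def2-TZVP//B3LYP-D3(BJ)/def2-SVP in the gas phase. The third functional yields a reaction energy that comes to -41.5 kcal/mol between the separate, relaxed molecules of the two sides, in electronic energy at PBE0-D3(BJ)/def2-SVP//B3LYP-D3(BJ)/def2-SVP in the gas phase. The fourth closes the series with a reaction energy that comes to -33.6 kcal/mol between the separate, relaxed molecules of the two sides, in electronic energy at ωB97M-V/def2-TZVP//B3LYP-D3(BJ)/def2-SVP in the gas phase.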